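`Clc1ccccc1[C:4]1=[CH:9][CH2:7][N:1]=[N:6][CH2:2]1`

Two bonds have to break in this step, C7-N1 and C2-N6, and each ties one atom of the nitrogen pair to carbon. The reactant `Clc1ccccc1[C:4]1=[CH:9][CH2:7][N:1]=[N:6][CH2:2]1` is a six-membered ring of C4, C9, C7, N1, N6 and C2, with the chlorophenyl group on C4. Nothing in the step joins two atoms that were apart. The remaining changes lie in bonds that already exist. C7-C9 rises to a double bond, C4-C2 rises to a double bond, C9-C4 drops to a single bond and N6-N1 rises to a triple bond. The ring opens into dinitrogen, `N#N`, and a chain of four carbons that still carries the aryl group, `C=CC(=C)c1ccccc1Cl`.

The saddle point of this step and the minima on both sides were optimised at B3LYP-D3(BJ)/def2-SVP. Every other level in this discussion is a single point on those structures: the atoms stay where that optimisation put them, and only the energy is evaluated anew. Three questions are open. What barrier does each level give for this saddle point? What reaction energy does each give for the loss of dinitrogen? And how far does each barrier stand from the one at the level of the geometry?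

For the numbers that follow, unless something else is named, an energy here is an electronic energy at B3LYP-D3(BJ)/def2-SVP in the gas phase, and a barrier is counted from the reactant at its lowest located minimum. The geometry's own level gives a barrier in electronic energy above the reactant at its lowest located minimum at B3LYP-D3(BJ)/def2-SVP in the gas phase that comes to 11.1 kcal/mol. Among the single points, the calculation returns a barrier in electronic energy above the reactant at its lowest located minimum at B3LYP/def2-SVP//B3LYP-D3(BJ)/def2-SVP in the gas phase that comes to 11.1 kcal/mol. The next single point yields a barrier in electronic energy above the reactant at its lowest located minimum at M06-2X/6-311+G(d,p)//B3LYP-D3(BJ)/def2-SVP in the gas phase that comes to 12.9 kcal/mol. A further one delivers a barrier in electronic energy above the reactant at its lowest located minimum at PBE0-D3(BJ)/def2-TZVP//B3LYP-D3(BJ)/def2-SVP in the gas phase that comes to 13.4 kcal/mol. The series closes with a barrier in electronic energy above the reactant at its lowest located minimum at ωB97X-D/def2-TZVP//B3LYP-D3(BJ)/def2-SVP in the gas phase that comes to 14.6 kcal/mol.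

Now the other end of the step, where the ring stands against the open chain and dinitrogen. The level of the geometry has a reaction energy in electronic energy between the separate, relaxed molecules of the two sides at B3LYP-D3(BJ)/def2-SVP in the gas phase that comes to -29.5 kcal/mol. The single points open with a reaction energy in electronic energy between the separate, relaxed molecules of the two sides at B3LYP/def2-SVP//B3LYP-D3(BJ)/def2-SVP in the gas phase that comes to -32.7 kcal/mol. Next comes a reaction energy in electronic energy between the separate, relaxed molecules of the two sides at M06-2X/6-311+G(d,p)//B3LYP-D3(BJ)/def2-SVP in the gas phase that comes to -34.7 kcal/mol. The third entry is a reaction energy in electronic energy between the separate, relaxed molecules of the two sides at PBE0-D3(BJ)/def2-TZVP//B3LYP-D3(BJ)/def2-SVP in the gas phase that comes to -26.0 kcal/mol. The closing entry is a reaction energy in electronic energy between the separate, relaxed molecules of the two sides at ωB97X-D/def2-TZVP//B3LYP-D3(BJ)/def2-SVP in the gas phase that comes to -33.6 kcal/mol.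

That leaves the distance of each barrier from the level of the geometry, taken in the same order. Going from B3LYP-D3(BJ)/def2-SVP to B3LYP/def2-SVP//B3LYP-D3(BJ)/def2-SVP, in electronic energy in the gas phase, moves the barrier, counted from the reactant at its lowest located minimum, by 0.1 kcal/mol, which counts as about the same. Next in the series, going from B3LYP-D3(BJ)/def2-SVP to M06-2X/6-311+G(d,p)//B3LYP-D3(BJ)/def2-SVP, in electronic energy in the gas phase, raises the barrier, counted from the reactant at its lowest located minimum, by 1.9 kcal/mol. For the third single point, going from B3LYP-D3(BJ)/def2-SVP to PBE0-D3(BJ)/def2-TZVP//B3LYP-D3(BJ)/def2-SVP, in electronic energy in the gas phase, raises the barrier, counted from the reactant at its lowest located minimum, by 2.3 kcal/mol. Finally, going from B3LYP-D3(BJ)/def2-SVP to ωB97X-D/def2-TZVP//B3LYP-D3(BJ)/def2-SVP, in electronic energy in the gas phase, raises the barrier, counted from the reactant at its lowest located minimum, by 3.6 kcal/mol.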